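`COCc1cccc([C:1]#[N+:7][S-:6])c1.Cl[C:3]#[CH:4]>>COCc1cccc(-[c:1]2[n:7][s:6][c:3](Cl)[cH:4]2)c1`

`O=C(c1cccc([C:1]#[N+:7][S-:6])c1)C(F)(F)F.Cl[C:3]#[CH:4]>>O=C(c1cccc(-[c:1]2[n:7][s:6][c:3](Cl)[cH:4]2)c1)C(F)(F)F`

Taken from left to right as drawn, the one reaction is a 1,3-dipolar cycloaddition of a nitrile sulfide to an alkyne and so is the other.

The one change between the two structures is a single group on the benzene ring: the methoxymethyl member carries a methoxymethyl group there, and the trifluoroacetyl member carries a trifluoroacetyl group in the same position. Two molecules stand on the left-hand side of each reaction. One is an aryl nitrile sulfide, with C1 bonded to the benzene ring, a triple bond from C1 to N7, and S6 bonded to N7; N7 carries a formal positive charge and S6 a formal negative one. The other is chloroacetylene, the same molecule in both reactions, with C3 bearing the chlorine and C4 bearing the hydrogen. One neutral molecule stands on the right-hand side. Its new ring has five atoms, one nitrogen, one sulfur and three carbons, and is bonded to the benzene ring. Two bonds form, the same two in both reactions: C1-C4 and S6-C3. The triple bond between C1 and N7 is gone, and so is the one between C3 and C4; each of these atom pairs stays bonded as part of the new ring. The changed group stands on no reacting atom and next to none. It sits further off, on the ring carbon meta to the carbon that bears C1, on both sides of each reaction.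

Structures are not part of the comparison: reactants and products are the gas-phase ones in both media; the reaction energies compared are electronic ones, from the single level B3LYP-D3(BJ)/def2-SVP; either member's reaction energy is a difference between the separate, relaxed molecules of the two sides: right-hand side less left-hand side; reaction energies are ranked with their signs, the more negative being the lower, and not ranked at 1.0 kcal/mol or less apart. The methoxymethyl member has a reaction energy of -84.3 kcal/mol in the gas phase, the trifluoroacetyl member one of -86.3 kcal/mol: the trifluoroacetyl member is lower in reaction energy by 2.0 kcal/mol. In a conductor-like polarizable continuum model of toluene the reaction energy of the methoxymethyl member is -82.5 kcal/mol and that of the trifluoroacetyl member -84.5 kcal/mol; the two differ by 2.0 kcal/mol, with the trifluoroacetyl member the lower. Subtracting the methoxymethyl member's reaction energy from the trifluoroacetyl member's gives the energy of a formal exchange: the trifluoroacetyl member's reaction forwards, the methoxymethyl member's backwards. The methoxymethyl member's reaction energy shifts by +1.8 kcal/mol between the gas phase and the conductor-like model of toluene; the trifluoroacetyl member's shifts by +1.8 kcal/mol; the difference is -2.0 kcal/mol both times: unchanged to the tenth. The count for this class covers 363 pairs built from 281 reactions: one reaction energy shifts by 1.8 kcal/mol and a pair's difference by 0.2 kcal/mol (median sizes); in eight pairs out of ten the difference changes by 0.6 kcal/mol at most; ranking is possible in the gas phase for 186 pairs: in the conductor-like model of toluene the ranking comes out the same in 176, opposite in none, too close to call in 10; this pair is part of that count. Given a further pair from this class, the difference in the gas phase serves as the estimate in the conductor-like model of toluene, to within 0.6 kcal/mol eight times out of ten; of the 186 ranked pairs the ranking survives in 176; the 0.2 kcal/mol of a difference compares with 1.8 kcal/mol for a reaction energy on its own: at least double; what is measured is the change of medium, not the error of the continuum model. In this pair the difference is the same to the tenth at both settings, within the rule's 0.6 kcal/mol; and the trifluoroacetyl member keeps the lower reaction energy from the gas phase to the conductor-like model of toluene.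

How often such an estimate holds was counted on some computed cases of the class; for further cases it may hold less often.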